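Student: Which groups sit at the reacting atoms of this step, and which bonds are new on the product side?

Tutor: Start from the drawing, `[CH2:1]=[S+:6][O-:5].C[C:2]#[C:8]c1ccc([N+](=O)[O-])cc1>>C[C:2]1=[C:8](c2ccc([N+](=O)[O-])cc2)[CH2:1][S:6][O:5]1`. As drawn, from left to right, this step is a 1,3-dipolar cycloaddition of a sulfine (a thiocarbonyl oxide) to an alkyne. The sulfine is a chain of three heavy atoms. C1 is a methylene end carrying two hydrogens and joined by a double bond to S6. S6 carries the formal positive charge and a single bond to O5, and O5 carries the formal negative charge. The alkyne has its triple bond between C2 and C8. C2 bears a methyl group. C8 bears a phenyl ring with a nitro group at the ring position opposite the alkyne. On the right stands one molecule. Two bonds form: C1-C8 joins the methylene end to the carbon bearing the aryl ring, and O5-C2 joins the oxygen to the carbon bearing the methyl group. The C1-S6 bond drops to a single bond. The C8-C2 bond, triple on the left, is drawn double on the right. The product holds a ring of five atoms, with sulfur and oxygen as neighbours. S6 and O5 are neutral as drawn, and C1 stands as a ring methylene group between S6 and C8.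

By reaction energy is meant the difference between the separate, relaxed molecules of the two sides; one set of geometries, optimised at B3LYP-D3(BJ)/def2-SVP, serves both levels; all energies are electronic energies in the gas phase. This step's reaction energy reads -56.0 kcal/mol at B3LYP/def2-SVP and -63.9 kcal/mol at B3LYP-D3(BJ)/def2-SVP: a shift of -7.9 kcal/mol. For this class (679 counted steps), the median shift is -8.7 kcal/mol, with eight of ten between -10.6 kcal/mol and -6.5 kcal/mol; this step, one of those counted, lies inside that span. For a further step of this class, its reaction energy at B3LYP/def2-SVP less 8.7 kcal/mol stands for the one at B3LYP-D3(BJ)/def2-SVP, with a margin of 2.2 kcal/mol (how far the span above reaches from its median); that margin is on the change of level alone. Worked on this step, -56.0 kcal/mol less 8.7 kcal/mol makes -64.7 kcal/mol; the calculation at B3LYP-D3(BJ)/def2-SVP has -63.9 kcal/mol, a gap of 0.8 kcal/mol, inside the margin. Oxidised sulfur needs a larger basis than def2-SVP. B3LYP-D3(BJ)/def2-SVP puts this step's reaction energy too low: on the same geometries ωB97M-V/def2-TZVP gives -51.3 kcal/mol.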